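Start with what hangs on the chain in `CC[C+]([CH:9]=[CH2:1])[C:8](F)=[CH2:3]>>CCC1=[C:8](F)[CH2:3][CH2:1][CH+:9]1`: a fluorine atom sits on C8, one hydrogen sits on C9, and an ethyl group sits on the carbon between them, which carries the formal positive charge as drawn. The step drawn here, read from left to right, is a 4 pi electrocyclic ring closure of a pentadienyl cation. The reactant is an open-chain cation with a backbone of five carbons, running C1, C9, the charged carbon, C8, C3. That backbone holds two carbon-carbon double bonds, C1-C9 and C8-C3, one on each side of the charged carbon. Both ends are bare methylene ends: C1 and C3 each carry two hydrogens. The ethyl group is the only alkyl group on the chain, and neither C1 nor C3 bears it. The two ends have different neighbours: C1 is bonded to C9, which carries a hydrogen, and C3 is bonded to C8, which carries the fluorine. In this step the two ends join, and C1-C3 forms as the one new bond. No bond breaks and no atom leaves. C1-C9 drops to a single bond, and C8-C3 drops to a single bond. The product, `CCC1=[C:8](F)[CH2:3][CH2:1][CH+:9]1`, is a five-membered all-carbon ring. In it C1 and C3 are methylene carbons joined to each other, C8 bears the fluorine and is double-bonded to the ring carbon with the ethyl group, and C9 bears its hydrogen and the formal positive charge. Barriers from the reactant at its lowest located minimum, in electronic energy, in the gas phase, on geometries optimised at B3LYP-D3(BJ)/def2-SVP. From B3LYP-D3(BJ)/def2-SVP to ωB97M-V/def2-TZVP this step's barrier goes from 9.1 kcal/mol to 6.9 kcal/mol: by -2.2 kcal/mol. The class's own record, 188 steps computed alike: a median move of -2.1 kcal/mol, eight of ten from -4.1 kcal/mol to -0.4 kcal/mol: this step lies inside that span. For a next step of this class computed alike: add the class's median to the barrier at B3LYP-D3(BJ)/def2-SVP and allow for 2.0 kcal/mol: in eight of ten or more of these steps the sum lay that near the barrier at ωB97M-V/def2-TZVP. For this step the sum is 7.0 kcal/mol and the barrier at ωB97M-V/def2-TZVP 6.9 kcal/mol: 0.1 kcal/mol apart, within the allowance; with nothing added the two barriers lie 2.2 kcal/mol apart; this step is one of the 188 steps counted.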